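The drawn structures already say where the change falls. In `CC(C)(C)C=[C:1]=[O:6]` a tert-butyl group stands on the carbon next to C1, the central ketene carbon, and C1 carries O6. In `CO[CH:2]=[C:7]=O` a methoxy group stands directly on C2, and C2 is double-bonded to C7, the central carbon of this second ketene. The product `CO[C@H:2]1[C:7](=O)[O:6]/[C:1]1=C\C(C)(C)C` holds a four-membered ring of C2, C1, O6 and C7. C2-C1 is a new bond and C7-O6 is a new bond. C2-C7 drops to a single bond, and C1-O6 drops to a single bond. The methoxy group remains on the ring carbon C2, while the tert-butyl group stands at the far end of the double bond that C1 carries outside the ring.

As drawn, from left to right, this step is a [2+2] cycloaddition of two ketenes to a 4-alkylidene beta-lactone (the diketene type).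

The saddle point of this step and the minima on both sides were optimised at B3LYP-D3(BJ)/def2-SVP. Every other level discussed here is a single point on those geometries. Two questions are open. How high is the barrier between the two ketenes and the product? And how far does that number differ from one level to another? The comparison covers this one saddle point and six levels, and it names no level as the right one.

Unless something else is named, an energy here is an electronic energy at B3LYP-D3(BJ)/def2-SVP in the gas phase, and a barrier is counted from the separated molecules. The starting figure is a barrier of 12.3 kcal/mol in electronic energy above the separated molecules at B3LYP-D3(BJ)/def2-SVP in the gas phase. The single points can be taken one basis set after another. The first of them gives a barrier of 16.5 kcal/mol in electronic energy above the separated molecules at B3LYP/6-31G(d)//B3LYP-D3(BJ)/def2-SVP in the gas phase. A second functional on that basis set gives a barrier of 13.4 kcal/mol in electronic energy above the separated molecules at M06-2X/6-31G(d)//B3LYP-D3(BJ)/def2-SVP in the gas phase. Three levels remain, all on another basis set. The calculation there returns a barrier of 12.1 kcal/mol in electronic energy above the separated molecules at PBE0-D3(BJ)/def2-TZVP//B3LYP-D3(BJ)/def2-SVP in the gas phase. Next stands a barrier of 15.2 kcal/mol in electronic energy above the separated molecules at ωB97M-V/def2-TZVP//B3LYP-D3(BJ)/def2-SVP in the gas phase. The third of these levels yields a barrier of 16.9 kcal/mol in electronic energy above the separated molecules at ωB97X-D/def2-TZVP//B3LYP-D3(BJ)/def2-SVP in the gas phase.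

What reaction energy belongs to each level? The geometry's own level comes with a -37.6 kcal/mol reaction energy in electronic energy between the separate, relaxed molecules of the two sides at B3LYP-D3(BJ)/def2-SVP in the gas phase. The two single points on the first basis set give a -34.1 kcal/mol reaction energy in electronic energy between the separate, relaxed molecules of the two sides at B3LYP/6-31G(d)//B3LYP-D3(BJ)/def2-SVP in the gas phase and a -42.9 kcal/mol reaction energy in electronic energy between the separate, relaxed molecules of the two sides at M06-2X/6-31G(d)//B3LYP-D3(BJ)/def2-SVP in the gas phase. The remaining three, in their turn, give a -40.1 kcal/mol reaction energy in electronic energy between the separate, relaxed molecules of the two sides at PBE0-D3(BJ)/def2-TZVP//B3LYP-D3(BJ)/def2-SVP in the gas phase, a -37.8 kcal/mol reaction energy in electronic energy between the separate, relaxed molecules of the two sides at ωB97M-V/def2-TZVP//B3LYP-D3(BJ)/def2-SVP in the gas phase and a -36.5 kcal/mol reaction energy in electronic energy between the separate, relaxed molecules of the two sides at ωB97X-D/def2-TZVP//B3LYP-D3(BJ)/def2-SVP in the gas phase.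

Each barrier can now be set against the starting figure, in the order used above. On the first basis set, going from B3LYP-D3(BJ)/def2-SVP to B3LYP/6-31G(d)//B3LYP-D3(BJ)/def2-SVP, in electronic energy in the gas phase, raises the barrier, counted from the separated molecules, by 4.2 kcal/mol (this shift includes the effect of dropping the dispersion correction). For the second functional there, going from B3LYP-D3(BJ)/def2-SVP to M06-2X/6-31G(d)//B3LYP-D3(BJ)/def2-SVP, in electronic energy in the gas phase, raises the barrier, counted from the separated molecules, by 1.1 kcal/mol. Turning to the other basis set, going from B3LYP-D3(BJ)/def2-SVP to PBE0-D3(BJ)/def2-TZVP//B3LYP-D3(BJ)/def2-SVP, in electronic energy in the gas phase, moves the barrier, counted from the separated molecules, by 0.3 kcal/mol, which counts as about the same. The next entry is this: going from B3LYP-D3(BJ)/def2-SVP to ωB97M-V/def2-TZVP//B3LYP-D3(BJ)/def2-SVP, in electronic energy in the gas phase, raises the barrier, counted from the separated molecules, by 2.9 kcal/mol. Finally, going from B3LYP-D3(BJ)/def2-SVP to ωB97X-D/def2-TZVP//B3LYP-D3(BJ)/def2-SVP, in electronic energy in the gas phase, raises the barrier, counted from the separated molecules, by 4.5 kcal/mol.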